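A: Start with the molecule as drawn, `C[C:2](=O)[C:1](O)(O)[CH:8](O)O`. C2 is the carbonyl carbon of an acetyl group, with a methyl group on one side and C1 on the other. C1 carries two hydroxyl groups and sits between C2 and C8. C8 carries two hydroxyl groups as well, and the hydrogen H8.

B: And the products?

A: `CC=O` and `O[C:8](O)=[C:1](O)O`. The acetyl group leaves with H8 on its carbonyl carbon. What remains is a two-carbon piece with four hydroxyl groups and a double bond between C1 and C8.

B: So let me list the changes. C8-H8 breaks. C2-H8 forms. C1-C2 breaks. C1-C8 is drawn single in the reactant and double in the product, so it rises to a double bond.

A: Yes. The reacting atoms C2, C1, C8 and H8 make a ring of four atoms in the transition state.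

B: Then my questions. Does the hydrogen leave C8 while it arrives at C2, or is there a gap between the two events? Where does the carbon-carbon cleavage come relative to the hydrogen shift? Where on the path does the transition state lie, and how high is it?

A: Two conventions before any number. For the bonds, charges are IAO charges and bond orders are Wiberg bond orders in the IAO basis. For the energies, barriers are counted from the minimum at the reactant end of the path; unless something else is named they are given in electronic energy, in the gas phase, at B3LYP-D3(BJ)/def2-SVP.

B: Begin at the reactant end. Where does H8 stand there, and what holds the acetyl group to C1?

A: The calculation gives a point for that: 1% into the stretch of the path in which the bonds change, the electronic energy at B3LYP-D3(BJ)/def2-SVP in the gas phase stands at 27.1 kcal/mol above the minimum at the reactant end of the path; C2-H8 is 1.88 Å long (bond order 0.05), C8-H8 is 1.14 Å long (0.85), C1-C2 is 1.56 Å long (0.88).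

B: Now the hydrogen. How do its two bonds go?

A: According to the calculation, along the path C8-H8 and C2-H8 change together. In position, C8-H8 is half changed at 20% of the stretch of the path in which the bonds change, and C2-H8 is half changed at 23% of that stretch.

B: And the bond that ties the acetyl group to the rest?

A: There the calculation finds that C1-C2 is half changed at 69% of that stretch. As for the sequence, along the path C8-H8 changes before C1-C2, and along the path C2-H8 changes before C1-C2.

B: Is there any resting place between hydrogen shift and cleavage?

A: By the calculation, the path has a single stage.

B: Then where is the top?

A: On the same scale, the transition state comes at 29% of the stretch of the path in which the bonds change. In terms of bond change, judged by how far the bond changes have come, the transition state is central.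

B: How do the three bonds stand at that top?

A: On the hydrogen side, C2-H8 is further along than C1-C2 at the transition state, and C8-H8 is further along than C1-C2 at the transition state.

B: The height, then.

A: The calculation gives a barrier of 58.0 kcal/mol in electronic energy above the minimum at the reactant end of the path at B3LYP-D3(BJ)/def2-SVP in the gas phase. On the same geometries it also gives a barrier of 63.6 kcal/mol in electronic energy above the minimum at the reactant end of the path at ωB97M-V/def2-TZVP//B3LYP-D3(BJ)/def2-SVP in the gas phase.

B: One look beyond the top. H8 has two partners to check, and the acetyl carbon has its link to C1. What does the molecule look like toward the product end?

A: The calculation has a point there: 76% into the stretch of the path in which the bonds change, the electronic energy at B3LYP-D3(BJ)/def2-SVP in the gas phase stands at 40.2 kcal/mol above the minimum at the reactant end of the path; C2-H8 is 1.12 Å long (bond order 0.90), C8-H8 is 2.35 Å long (0.00), C1-C2 is 1.99 Å long (0.37).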